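Look at `C[CH:4]([NH:7]C=O)[CH3:3]` with me, and at what stands beside it: `C[CH:4]([NH:7]C=O)[CH3:3]>>C[C-:4]=[NH+:7]C=O.[CH4:3]`. On seeing these structures the forecaster thought of a carbon giving up two of its own substituents to each other. You can read the bookkeeping off the drawing yourself. C4 carries the hydrogen H4 and the methyl carbon C3. C3-C4 breaks, C4-H4 breaks, and C3-H4 forms, so methane appears next to `C[C-]=[NH+]C=O`. The three reacting atoms form a ring of three atoms at the transition state.

How did the reasoning go on? The forecaster reasoned that two strong bonds are given up and only one is made, so the step should be very costly. It reasoned that the lone pair on nitrogen could feed the emptying orbital on C4, and that the formyl group would compete for that same pair. The forecaster concluded that this help would be partial at the transition state and that the barrier should remain very high. The forecaster pictured a tight triangle in which the hydrogen would be shared between C3 and C4. It expected the products to lie very high above the reactant, so the transition state should look like the products. The forecaster therefore expected the bond between the two carbons to be badly stretched there, and it expected the new bond from C3 to the hydrogen to be already fairly short. Its word for the transition state would be late.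

Bond orders (Wiberg, IAO basis) and IAO charges are ours, at B3LYP-D3(BJ)/def2-SVP on the geometries of the data set of Grambow, Pattanaik and Green, as is any energy named at that level. The saddle point and the energies at ωB97X-D3/def2-TZVP are that set's own: electronic energies with zero-point energy in the gas phase, each side as the set optimised it, the molecules of a side together as one complex. The set checked that the motion of the imaginary mode fits the bonds that change, and it reports no path followed down from the saddle point.

Where do you look now? At the triangle, one side at a time. The carbon-carbon side has a C3-C4 distance of 1.52 Å in the reactant, and the optimised saddle point has a C3-C4 distance of 2.19 Å at the transition state. On that side, the forecast of 2.25 Å for C3-C4 was 0.06 Å too long, which counts as a hit.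

Next, the side that belongs to methane. The calculation finds a C3-H4 distance of 1.33 Å, to be set beside a C3-H4 distance of 1.09 Å in the products' complex. The blind forecast of 1.45 Å for C3-H4 at the transition state was 0.12 Å too long, which counts as a hit. The hydrogen has two carbon neighbours in this picture: C3-H4 at the transition state, 1.33 Å, is longer than C4-H4, 1.23 Å.

How far has each bond come in bond order? Take them in turn: C3-C4 stands at 49% of its change in bond order at the transition state, and C4-H4 stands at 40% of its change in bond order. For the new bond, C3-H4 stands at 38% of its change in bond order. You also have a figure for the set: the three forming and breaking bonds have made 42% of their change in bond order on average. The bond to nitrogen shows a bond order of 1.20 for C4-N7. As to where the saddle point stands between the two sides, the blind forecast that the transition state would be late does not hold: the saddle point is central.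

How high is all this? Begin with the two sides: the computed energies give a reaction energy that comes to 61.5 kcal/mol. For the way back there is a 23.2 kcal/mol reverse barrier above the products' complex. In the forward direction the saddle point means an 84.8 kcal/mol barrier above the reactant. The blind forecast of 82.0 kcal/mol for the barrier was 2.8 kcal/mol too low.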